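As drawn, the reactant `N/[C:6](N[CH:5]=O)=[CH:7]\O` carries four things around the reacting atoms. C6 bears an amino group and the nitrogen of a formamide unit, and it is doubly bonded to C7. C7 bears a hydroxyl group. C5 is the formyl carbon, joined to the amide nitrogen, doubly bonded to its oxygen, and holding H5. In the product `N[C:6]1([CH2:7]O)N[C:5]1=O` the same amide nitrogen, C5 and C6 make up a three-membered ring, and C7 has become the carbon of a hydroxymethyl group outside that ring. Reading one structure against the other gives the list of changes. C6-C5 forms. C7-H5 forms. C5-H5 breaks. C6-C7 drops to a single bond. The reacting atoms C5, C6, C7 and H5 form a ring of four atoms at the transition state.

From the structures alone, the forecaster reasoned that C6 would be made nucleophilic by its amino group and by the oxygen on C7, but it was mistaken about the amino group, which pushes electron density onto the far carbon, C7, instead. On its own premise, the forecaster thought that attack of C6 on the formyl carbon should be the leading event. The forecaster pictured the transfer of H5 as a hydride-like migration that should become feasible only once C5 had been pyramidalised by the attack. The path was accordingly expected to divide into a ring-closing part and a hydrogen-shifting part. The forecaster argued that the saddle point should look like the partly closed ring. The forecaster therefore expected a late transition state. The forecaster judged that the hydrogen would have to bridge two carbons across a small ring, and that the reactant would give up its conjugation. The forecaster expected a high barrier from these two demands.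

Two conventions are needed for what follows: energies are given in electronic energy at B3LYP-D3(BJ)/def2-SVP in the gas phase, unless something else is named, and a barrier is counted from the minimum at the reactant end of the path, and bond orders are Wiberg bond orders in the IAO basis.

The path can now be followed from the reactant end. The place to look is the carbon-carbon contact across the amide nitrogen, alongside the position of H5 between its two carbons: at 49% of the stretch of the path in which the bonds change the electronic energy at B3LYP-D3(BJ)/def2-SVP in the gas phase is 75.5 kcal/mol above the minimum at the reactant end of the path, with C7-H5 at 1.83 Å (bond order 0.06), C6-C5 at 1.68 Å (0.43), C5-H5 at 1.14 Å (0.81). Next comes the location of the saddle point, where the transition state comes at 69% of the stretch of the path in which the bonds change. On the position of that point, the blind forecast that the transition state would be late does not hold: judged by how far the bond changes have come, the transition state is central. The one comparison of bonds that the calculation does support there is that C6-C5 is further along than C5-H5 at the transition state.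

The height of the saddle point is the next question. The path's own level yields a 95.7 kcal/mol barrier in electronic energy above the minimum at the reactant end of the path at B3LYP-D3(BJ)/def2-SVP in the gas phase. A single-point energy on the same geometries gives a 94.8 kcal/mol barrier in electronic energy above the minimum at the reactant end of the path at ωB97M-V/def2-TZVP//B3LYP-D3(BJ)/def2-SVP in the gas phase. Regarding the height, the blind forecast of 50.0 kcal/mol for the barrier in electronic energy above the minimum at the reactant end of the path at B3LYP-D3(BJ)/def2-SVP in the gas phase was 45.7 kcal/mol too low.

Beyond the saddle point the thing to watch is where H5 ends up and what has become of the ring bond. Close to the product end of the stretch, at 98% of the stretch of the path in which the bonds change the electronic energy at B3LYP-D3(BJ)/def2-SVP in the gas phase is 65.3 kcal/mol above the minimum at the reactant end of the path, with C7-H5 at 1.12 Å (bond order 0.89), C6-C5 at 1.48 Å (0.84), C5-H5 at 1.91 Å (0.04).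

Two matters about the course of the path remain. The blind forecast that the path would run in two stages does not hold: along the path the bonds change in one stage. As to the sequence of the two forming bonds, the forecast that C6-C5 would change before C7-H5 along the path has the numbers leaning in its favour: they put C6-C5 ahead on the way to the saddle point, though not by enough on every measure for a firm call.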